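As drawn in `C[Si:4](C)(C)[C:2](C1CC1)=[O:6]>>C[Si:4](C)(C)[O:6][C:2]C1CC1`, the carbon C2 carries a trimethylsilyl group through Si4, a cyclopropyl group through one of its ring carbons, and the oxygen O6 through a double bond. The step drawn here, read from left to right, is a 1,2-shift of silicon from carbon to oxygen in an acylsilane. The silicon atom Si4 bears three methyl groups, and its fourth bond runs to C2. O6 is a terminal carbonyl oxygen, bonded to C2 alone. The cyclopropyl group is a three-membered carbon ring; its atoms carry no labels in the reaction. C2 carries no hydrogen on either side of the arrow. No atom in either structure is drawn with a formal charge, and the two structures hold the same atoms, so the step is an isomerisation of one molecule with no partner.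

In the reactant, Si4 and O6 are not bonded to each other, but each is a direct neighbour of C2, so the new bond joins two atoms that share a neighbour. Three bonds change between the labelled atoms. The Si4-C2 bond breaks. The Si4-O6 bond forms. The C2-O6 bond drops to a single bond. The three methyl groups on Si4 and the cyclopropyl group at C2 stay in place on both sides, and Si4 has four bonds in each structure. New in the product is the silicon-oxygen link: O6 now bears Si4 and C2, each by a single bond, and C2 now bears O6 and the cyclopropyl group, with two bonds drawn to it.

Gas phase, electronic energies, barriers from the reactant at its lowest located minimum; the geometries come from B3LYP-D3(BJ)/def2-SVP. This step's barrier is 34.5 kcal/mol at B3LYP/def2-SVP and 35.2 kcal/mol at B3LYP-D3(BJ)/def2-SVP: it moves by +0.7 kcal/mol. Over 43 steps of the class, computed alike, that change has a median of +1.4 kcal/mol; its middle eight tenths run from +0.5 kcal/mol to +2.1 kcal/mol: this step lies inside that span. For a next step of this class computed alike: add the class's median to the barrier at B3LYP/def2-SVP and allow for 0.9 kcal/mol: in eight of ten or more of these steps the sum lay that near the barrier at B3LYP-D3(BJ)/def2-SVP. On this step itself 34.5 kcal/mol with the median added gives 35.9 kcal/mol, 0.7 kcal/mol from the 35.2 kcal/mol at B3LYP-D3(BJ)/def2-SVP: within that allowance; taken as it is, the barrier at B3LYP/def2-SVP misses that at B3LYP-D3(BJ)/def2-SVP by 0.7 kcal/mol; this step is one of the 43 steps counted.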